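`COC(=O)[C:1]1=[C:4](C(F)(F)F)[N:6](C)[C:10](=[O:8])[C:3]1=O>>COC(=O)[C:1](/[C:4](C(F)(F)F)=[N:6]/C)=[C:3]=O.[C-:10]#[O+:8]`

`COC(=O)[C:1]1=[C:4](c2cc(F)cc(F)c2)[N:6](C)[C:10](=[O:8])[C:3]1=[O:7]>>COC(=O)[C:1](/[C:4](c1cc(F)cc(F)c1)=[N:6]/C)=[C:3]=[O:7].[C-:10]#[O+:8]`

One class holds both reactions shown: taken from left to right as drawn, either one is a loss of carbon monoxide from a pyrrole-2,3-dione to an imidoylketene.

The trifluoromethyl member and the 3,5-difluorophenyl member share one frame: each has a single molecule on the left-hand side, a five-membered ring with two neighbouring carbonyl groups, and two molecules on the right-hand side, an open-chain imidoylketene and carbon monoxide. Read round the ring on the left, the atoms are C1, C4, N6, C10 and C3; C1 carries the methyl ester, N6 a methyl group, C10 the oxygen O8, and C3 the other carbonyl oxygen. Two bonds break in each member, N6-C10 and C10-C3, and with them the ring is gone: C10 and O8 stand apart on the right-hand side as carbon monoxide, where C10-O8, a double bond on the left, is a triple bond. What remains of the ring is an open chain of C3, C1, C4 and N6. In that chain N6-C4 rises to a double bond, and C4 and N6 are an imine unit. C3-C1 also rises to a double bond, and C3 is the ketene carbon, while C1-C4 drops to a single bond. The one group that is changed stands on C4: a trifluoromethyl group in the trifluoromethyl member, a 3,5-difluorophenyl group in the 3,5-difluorophenyl member. On the left-hand side that group sits on C4, a ring atom whose bonds to N6 and C1 both change; C10 and C3 are further off. On the right-hand side it sits on C4 again, now the imine carbon, with the ketene at C1 next to it.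

For both members the reaction energy is taken between the separate, relaxed molecules of the two sides, right-hand side less left-hand side; only the medium changes; the reaction energies stay electronic and at B3LYP-D3(BJ)/def2-SVP; the structures of reactants and products were optimised once, in the gas phase, and both media use them; lower means more negative or less positive, and a lower member is named only where the two differ by more than 1.0 kcal/mol.

The reaction energies in the gas phase are 35.2 kcal/mol (the trifluoromethyl member) and 38.8 kcal/mol (the 3,5-difluorophenyl member); the difference comes to 3.6 kcal/mol, and the lower value belongs to the trifluoromethyl member.

The trifluoromethyl member has a reaction energy of 38.9 kcal/mol in a conductor-like polarizable continuum model of acetonitrile, the 3,5-difluorophenyl member one of 44.2 kcal/mol, so that the trifluoromethyl member lies 5.3 kcal/mol lower.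

The 3,5-difluorophenyl member's reaction energy less the trifluoromethyl member's equals the energy of an exchange on paper, in which the 3,5-difluorophenyl member's reaction runs forwards and the trifluoromethyl member's backwards.

As the medium changes, the trifluoromethyl member's reaction energy shifts by +3.7 kcal/mol, the 3,5-difluorophenyl member's by +5.4 kcal/mol; the difference was +3.6 kcal/mol and becomes +5.3 kcal/mol: a change of 1.7 kcal/mol.

For this class the count runs over 202 pairs, which draw on 139 reactions: by size, reaction energies shift by 4.5 kcal/mol in the median and differences change by 0.7 kcal/mol; eight in ten differences change by no more than 1.6 kcal/mol; 150 pairs can be ranked in the gas phase, and in the conductor-like model of acetonitrile the ranking is unchanged in 135, reversed in none and lost, as too close, in 15; this pair was itself counted.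

Looking ahead to the next pair of this class, the difference in the gas phase is kept as the estimate in the conductor-like model of acetonitrile, with 1.6 kcal/mol either way covering eight cases out of ten; the ranking is kept in 135 of 150 ranked pairs; one reaction energy alone shifts by 4.5 kcal/mol in the median, at least double the 0.7 kcal/mol of a difference; agreement between the two settings is counted; the accuracy of the continuum model is a separate matter.

The rule, applied to this pair, misses by 1.7 kcal/mol, outside the 1.6 kcal/mol allowed; the ranking is the same both times: the trifluoromethyl member lies lower in the gas phase and in the conductor-like model of acetonitrile.

How often such an estimate holds was counted on some computed cases of the class; for further cases it may hold less often.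

With the geometries unchanged, a better level, ωB97M-V/def2-TZVP, gives gas-phase reaction energies of +24.4 kcal/mol for the trifluoromethyl member and +27.8 kcal/mol for the 3,5-difluorophenyl member.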